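What could the forecaster see? It saw the drawn structures and what was asked of them. It could see no length, no charge and no energy from the calculation. So the drawing has to come before anything else, and it runs `O=[N+]([O-])c1cccc([N+:7]#[C-:11])c1.C[c:10]1[n:1][n:8][c:5](C)[n:2][n:9]1>>C[C@:10]12/[C:11](=[N:7]\c3cccc([N+](=O)[O-])c3)[C@:5](C)([N:8]=[N:1]1)[N:2]=[N:9]2`. As drawn, from left to right, this step is a [4+1] cycloaddition of an isocyanide to a 1,2,4,5-tetrazine. Partner A is `[C-:11]#[N+:7]c1cccc([N+](=O)[O-])c1`, which bears N7 and C11, and partner B is `C[c:10]1[n:1][n:8][c:5](C)[n:2][n:9]1`, which bears N1, N2, C5, N8, N9 and C10.

What can be read off these structures with certainty? Partner B is a six-membered ring of four nitrogens and two carbons. C10 and C5 each bear a methyl group, and C10 is joined to C5 through N1 and N8 on one side and through N9 and N2 on the other. Partner A ends in C11, which is bound only to N7, and N7 stands on a benzene ring that has a nitro group in the meta position. Two bonds form, C11-C10 and C11-C5. In the product C11 bridges C10 and C5 and is doubly bound to N7, while N8-N1 and N9-N2 are drawn as double bonds. The drawing leaves three things open: the height of the barrier, the lengths of the forming bonds at the saddle point, and the place of that point on the path.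

What can be reasoned toward from there? The forecaster pictured C11 as carrying both a lone pair and an empty orbital. It reasoned that donation from that lone pair into the ring should be the main interaction. Back-donation into C11 would come as the bonds tighten. With donation in the lead, the forecaster expected C11 to lean toward C10 while C11-C5 would trail. C11-C10 should therefore be the shorter of the two stretched bonds. The saddle point should lie neither near the reactants nor near the product. The two methyl groups on C10 and C5 should raise the barrier somewhat. The meta nitro group should dull the nucleophilicity of C11 and push the barrier up as well. The forecaster concluded that these two retarding effects would have to be balanced against the intrinsic reactivity of the ring.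

What has to be known before any length is whether the structure really is a saddle point. The optimised structure has a single imaginary frequency of 328i cm-1.

How long is the contact between C11 and C10? The path ends with a C11-C10 distance of 1.56 Å at the product end of the path, and the optimised saddle point has a C11-C10 distance of 2.05 Å at the transition state. The forecast of 2.10 Å for C11-C10 came out 0.05 Å too long, which counts as a hit.

And the contact between C11 and C5? Again the structure pairs a C11-C5 distance of 1.55 Å at the product end of the path with a C11-C5 distance of 2.06 Å at the transition state. The forecast of 2.40 Å for C11-C5 came out 0.34 Å too long.

Lengths alone leave the place on the path unsettled, so how far have the bonds come? The charges are IAO charges and the bond orders are of Wiberg's kind, in the IAO basis, at B3LYP-D3(BJ)/def2-SVP. By that measure, C11-C10 stands at 43% of its change in bond order at the transition state, and C11-C5 stands at 42% of its change in bond order. The two forming bonds have made 42% of their change in bond order on average. The blind forecast that the transition state would be central holds: this is a central transition state.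

Does one bond stand apart from the other? C11-C10 and C11-C5 are about equally far along at the transition state, with a synchronicity of 0.99 at the transition state. The bond order of C11-C10 at the transition state, 0.38, and that of C11-C5, 0.38, are about the same. In the motion across the saddle, of the stretching of the two forming bonds in the imaginary mode, C11-C10 makes up 51%.

What of the ring itself? Its nitrogen pairs carry an N9-N2 bond order of 1.60 at the transition state and an N8-N1 bond order of 1.61. The isocyanide end has a C11-N7 bond order of 2.40.

Which way has charge gone? Partner A has given up 0.15 e of charge at the transition state, and partner B has taken up 0.15 e of charge at the transition state. For the carbon that joins the ring, the calculation sets C11 with a charge of -0.08 e at the reactant end of the path beside C11 with a charge of 0.08 e at the transition state. The frontier orbitals give a further figure to check: the gap from the HOMO of partner A to the LUMO of partner B at B3LYP-D3(BJ)/def2-SVP, 5.2 eV, is larger than the gap from the HOMO of partner B to the LUMO of partner A at B3LYP-D3(BJ)/def2-SVP, 3.2 eV.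

Energies need a stated convention: what follows is electronic energy at ωB97M-V/def2-TZVP on geometries from B3LYP-D3(BJ)/def2-SVP in the gas phase wherever nothing else is named, with each barrier counted from the complex of the two partners. What does reaching the saddle point cost, and what pays for it? The 0.0 kcal/mol of electronic energy to distort partner A, the 30.3 kcal/mol of electronic energy to distort partner B and the electronic interaction energy of -16.1 kcal/mol between them add up to the barrier of 14.2 kcal/mol in electronic energy above the separated molecules at B3LYP-D3(BJ)/def2-SVP in the gas phase. Beside it stands a barrier in electronic energy above the complex of the two partners at B3LYP-D3(BJ)/def2-SVP in the gas phase that comes to 22.8 kcal/mol. The depth of the complex is no sharp number here: in a double-zeta basis close partners borrow each other's basis functions, and that lowers both the complex and the transition state by a few kcal/mol against the separated molecules.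

Does a surrounding medium move that figure? Going from the gas phase to the SMD (solvation model based on density) continuum model of acetonitrile at B3LYP-D3(BJ)/def2-SVP, in electronic energy, raises the barrier, counted from the separated molecules, by 1.3 kcal/mol. Going from the gas phase to the SMD (solvation model based on density) continuum model of toluene at B3LYP-D3(BJ)/def2-SVP, in electronic energy, raises the barrier, counted from the separated molecules, by 2.3 kcal/mol.

What separates the two ends of the path? The calculation closes the step with a reaction energy in electronic energy between the minima at the two ends of the path at ωB97M-V/def2-TZVP//B3LYP-D3(BJ)/def2-SVP in the gas phase that comes to -4.3 kcal/mol.

And how high is the barrier itself? The calculation arrives at a barrier in electronic energy above the complex of the two partners at ωB97M-V/def2-TZVP//B3LYP-D3(BJ)/def2-SVP in the gas phase that comes to 24.1 kcal/mol. The blind forecast of 22.0 kcal/mol for the barrier in electronic energy above the complex of the two partners at ωB97M-V/def2-TZVP//B3LYP-D3(BJ)/def2-SVP in the gas phase came out 2.1 kcal/mol too low.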